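`C/[C:7]([O:8][CH:9]=O)=[C:4](/C)N`

The reactant is the formate ester of an enol, and both ends of its carbon-carbon double bond are fully substituted: C7 bears a methyl group and the ester oxygen O8, while C4 bears a methyl group and an amino group, in the step `C/[C:7]([O:8][CH:9]=O)=[C:4](/C)N>>C[C:7](=[O:8])[C:4](C)(N)[CH:9]=O`. The class of this step gathers steps that start from one molecule, drawn from a public data set and recomputed alike, in each of which, as here, a carbon-carbon bond forms, a carbon-oxygen bond breaks, a carbon-oxygen single bond becomes a double bond and a carbon-carbon double bond becomes a single bond. In the steps of one class the same bonds change and the same ones share an atom; the members have at most 10 non-hydrogen atoms. Neither alkene carbon bears a hydrogen. O8 links C7 to the formyl carbon C9, which carries one hydrogen and a doubly bonded oxygen. C9 stands three bonds from C4, along the chain through O8 and C7. The formyl group passes from oxygen to carbon in a single step, across that chain. C9-O8 breaks and the new bond C4-C9 forms. In the same step, C7-O8 rises to a double bond and C7-C4 drops to a single bond. At the saddle point, the reacting atoms C4, C7, O8 and C9 form a ring of four atoms. The product is a ketone and an aldehyde in one molecule: O8 is now the carbonyl oxygen of C7, and C4 is a saturated carbon that bears the amino group, its methyl group, the ketone carbon and the aldehyde carbon. Both barriers are electronic energies in the gas phase, counted from the minimum at the reactant end of the path, on geometries from B3LYP-D3(BJ)/def2-SVP. Between B3LYP-D3(BJ)/def2-SVP and ωB97M-V/def2-TZVP this step's barrier moves by +1.4 kcal/mol: from 43.8 kcal/mol to 45.2 kcal/mol. Of its class 82 steps are computed alike: for them that move has a median of +1.4 kcal/mol, and eight of ten lie between -0.2 kcal/mol and +2.8 kcal/mol: this step lies inside that span. The class moves by +1.4 kcal/mol in the median, by less than its allowance; on a single step the median may help or not; for a next step computed alike expect the barrier at ωB97M-V/def2-TZVP within 1.6 kcal/mol of its barrier at B3LYP-D3(BJ)/def2-SVP plus the class's median: of the steps counted, eight of ten or more bear that out. Taken as it is, this step's barrier at B3LYP-D3(BJ)/def2-SVP misses the one at ωB97M-V/def2-TZVP by 1.4 kcal/mol; adding the median gives 45.2 kcal/mol and leaves 0.0 kcal/mol: within the allowance. This step is itself among the 82 steps counted.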